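`C=CC[N+:1](=[CH2:8])[O-:2].CNC(=O)[CH:7]=[CH2:5]`

The bonds of this step change in a ring of five reacting atoms at the saddle point, N1, O2, C7, C5 and C8, in the reaction `C=CC[N+:1](=[CH2:8])[O-:2].CNC(=O)[CH:7]=[CH2:5]>>C=CC[N:1]1[CH2:8][CH2:5][C@@H:7](C(=O)NC)[O:2]1`. As drawn, from left to right, this step is a 1,3-dipolar cycloaddition of a nitrone to an alkene.

Take the partners one at a time. The nitrone is `C=CC[N+:1](=[CH2:8])[O-:2]`. Its nitrogen, N1, bears the formal positive charge and has three neighbours: the oxygen O2, which bears the formal negative charge, the methylene carbon C8, joined to N1 by a double bond, and an allyl group. C8 carries two hydrogens and nothing else besides N1. O2 carries no further group.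

The alkene is `[CH2:5]=[CH:7]C(=O)NC`. Its double bond joins C5, a methylene end with two hydrogens, to C7, which carries one hydrogen and the amide group. The carbonyl carbon of that amide sits directly on C7, and the amide nitrogen carries a methyl group and a hydrogen.

The product is `C=CC[N:1]1[CH2:8][CH2:5][C@@H:7](C(=O)NC)[O:2]1`, a five-membered ring that holds one nitrogen and one oxygen side by side. Walking round it from the nitrogen gives N1, C8, C5, C7, O2 and back to N1.

Now the bonds. Two bonds form between the partners. C8-C5 forms between the two methylene carbons, and O2-C7 forms between the oxygen and the carbon that holds the amide. C8-N1 drops to a single bond, and C5-C7 drops to a single bond. N1 and O2 stay joined, and the two formal charges are gone from the drawing of the product.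

Both groups stay outside the ring of reacting atoms: the allyl group remains on N1 with its carbon-carbon double bond drawn unchanged, and the amide remains on C7, also drawn unchanged. C7 ends up with four different neighbours, and the product is drawn with one configuration there. The shape at the saddle point is exo, with the amide carbonyl group s-cis to the C5-C7 double bond.

Counted from the complex of the two partners, the energies are electronic, at B3LYP-D3(BJ)/def2-SVP in the gas phase; how far a bond has come is measured by the share made of its change in Wiberg bond order from end to end of the path. The barrier comes to 10.4 kcal/mol, the reaction energy to -26.0 kcal/mol. At the saddle point C8-C5 measures 2.06 Å (bond order 0.46) and O2-C7 measures 2.24 Å (bond order 0.29). On the mean the two forming bonds have come 38% of their way at the saddle point; the 415 steps of its class computed alike show a median of 39%, eight of ten between 30% and 42%: this step lies inside that span. These steps split at their median reaction energy, -20.9 kcal/mol: the more downhill half has its saddle points at a median of 37%, the other half at 41%: in this class the bonds have come less far at the saddle points of the more downhill steps; this step is of the more downhill half. From class to class: of the 87 classes computed alike, the third whose median reaction energies are the most downhill (-107.9 kcal/mol to -31.5 kcal/mol) has its classes' saddle points at a median of 27%, the middle third 39%, the third at the uphill end (-9.5 kcal/mol to +39.7 kcal/mol) 51%; this step's class, at -20.9 kcal/mol, is of the middle third; for related steps textbooks know this direction, the more downhill the earlier the saddle point, as the Hammond postulate. A next step of this step's class has 9 points to allow for around the class's median: eight of ten or more of its steps keep within that; less far the more downhill that next step is.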